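`O=[C:9]1[CH:6]=[C:5](Cl)[C@H:3]1C1CC1`

Let us start with what is on the board. A cyclopropyl group sits on C3, and C3 also carries one hydrogen. A chlorine sits on C5, the neighbour of C3. C6 carries one hydrogen and stands between C5 and C9. C9 carries the carbonyl oxygen and is bonded to both C3 and C6. The ring in the reactant has four members, all of them carbon. Inside that ring C5 and C6 share a double bond.

Here is the step as drawn: `O=[C:9]1[CH:6]=[C:5](Cl)[C@H:3]1C1CC1>>O=[C:9]=[CH:6]/[C:5](Cl)=[CH:3]\C1CC1`.

The step drawn here, read from left to right, is an electrocyclic ring opening of a cyclobutenone to a vinylketene.

Let us read across the arrow, bond by bond. C9-C3 breaks, and it is the only bond on the board that does. No bond forms between atoms that were apart. C9-C6 rises to a double bond, so C9 ends up with double bonds to both the oxygen and C6. C5-C3 rises to a double bond, and C6-C5 drops to a single bond. Next we count neighbours. On the left C9 has three neighbours, and on the right it has two. On the left C3 has four neighbours, and on the right it has three. The chlorine stays on C5, the oxygen stays on C9, and the cyclopropyl group stays on C3, now at the end of an open chain. The bonds of the cyclopropyl ring do not appear among those that change.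

Before any number goes up, we hear what a forecaster made of these drawings. The forecaster reasoned that the ring should open through one concerted transition state with no intermediate on the way. It reasoned that the stretching of C9-C3 and the twisting of the ring ends would belong to that same motion. The forecaster argued that the cyclopropyl group would donate electrons through its bent bonds and that its outward rotation should ease the climb, but mistook the direction: the drawn product has the cyclopropyl group cis to C6, so the group rotates inward. The forecaster assumed that the chlorine on C5 would act only weakly on the barrier. The forecaster reasoned that a bare ring would give the starting figure for the barrier and that the cyclopropyl group should take something off it. The forecaster judged that the two ends of the path should lie close in energy, and that the transition state should sit near the middle of the path.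

Now we walk the path from the reactant end. One agreement for the board: unless something else is named, an energy here is an electronic energy at B3LYP-D3(BJ)/def2-SVP in the gas phase, and a barrier is counted from the minimum at the reactant end of the path. A second one, for the bonds: charges are IAO charges and bond orders are Wiberg bond orders in the IAO basis.

Where is the top of the climb? The transition state lies at 52% of the stretch of the path in which the bonds change. What do we look at in the molecule there? We look at C9-C3, the one bond on the board that breaks. 52% into the stretch of the path in which the bonds change, the electronic energy at B3LYP-D3(BJ)/def2-SVP in the gas phase stands at 26.2 kcal/mol above the minimum at the reactant end of the path; C9-C3 is 2.12 Å long (bond order 0.40).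

How high is that climb? The calculation gives a barrier of 26.2 kcal/mol in electronic energy above the minimum at the reactant end of the path at B3LYP-D3(BJ)/def2-SVP in the gas phase. Beside it stands a barrier of 29.8 kcal/mol in electronic energy above the minimum at the reactant end of the path at ωB97M-V/def2-TZVP//B3LYP-D3(BJ)/def2-SVP in the gas phase.

The blind forecast of 26.0 kcal/mol for the barrier in electronic energy above the minimum at the reactant end of the path at B3LYP-D3(BJ)/def2-SVP in the gas phase lies 0.2 kcal/mol under the calculated value and counts as a hit. Then the position of the saddle point: the blind forecast that the transition state would be central holds: judged by how far the bond changes have come, the transition state is central. How many stages does the path have? The forecast that the path would run in one stage holds: along the path the bonds change in one stage.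

Next we go past the saddle point. The bond to watch stays C9-C3. 94% into the stretch of the path in which the bonds change, the electronic energy at B3LYP-D3(BJ)/def2-SVP in the gas phase stands at 15.2 kcal/mol above the minimum at the reactant end of the path; C9-C3 is 2.51 Å long (bond order 0.11).

At 94% of that stretch the path is not yet at its end: the energy there lies 17.8 kcal/mol above the minimum at the product end of the path. The step as drawn has a -2.6 kcal/mol reaction energy in electronic energy between the minima at the two ends of the path at B3LYP-D3(BJ)/def2-SVP in the gas phase.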